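`[Rh+2:5]<-1<-2<-3<-4(<-[c]5([c]1([c]4([c]3(C)[c-]25C)C)C)C)(<-[n:6]1c(c[nH]c(=O)c1-c1[cH:3]cc(cc1)OC)-c1c[nH]c2c1cccc2)[O:4]C(=[O:1])C(C)(C)C`

The organic partner is a pyrazinone, a six-membered ring with two nitrogens and a carbonyl, carrying an indole on one carbon and a methoxyphenyl on the next carbon along from N6, and it sits on rhodium through that ring nitrogen, N6: `[Rh+2:5]<-1<-2<-3<-4(<-[c]5([c]1([c]4([c]3(C)[c-]25C)C)C)C)(<-[n:6]1c(c[nH]c(=O)c1-c1[cH:3]cc(cc1)OC)-c1c[nH]c2c1cccc2)[O:4]C(=[O:1])C(C)(C)C>>[Rh+2:5]<-1<-2<-3<-45(<-[O:4]=C([OH:1])C(C)(C)C)(<-[c-]6(C)[c]4(C)[c]3([c]1([c]26C)C)C)<-[n:6]1c(-c2c[nH]c3ccccc32)c[nH]c(c1-c1ccc(OC)c[c:3]15)=O`. The step is a carbon-hydrogen cleavage at rhodium in which a bound carboxylate takes the hydrogen. An arrow in the drawing marks a ligand atom that lends electrons to the metal, and arrows from neighbouring carbons stand together for one side-on hold. The origin of the energies and coordinates is a neural network potential named OrbMol v2. The ligands of Rh5 at the start include pentamethylcyclopentadienyl and pivalate. Look at the pivalate first: O4 is the oxygen on the metal, and O1 is its carbonyl oxygen, left free. As drawn, Rh5-C3 and H3-O1 form, and C3-H3 breaks. C3 is the methoxyphenyl ring carbon next to the bond joining the two rings, and its new bond to the metal builds a five-membered ring containing rhodium, N6 and C3. In the end drawing, O4 has become the carbonyl oxygen of a pivalic acid that stays on rhodium. Does C3 already touch the metal at the start? The drawing omits it, but at the start C3 is in contact with Rh5. What does the whole complex carry? The system bears a single positive charge overall, with no counterion. Now follow the three bonds in play. Rh5-C3 is 2.21 Å at the top of the barrier, against 2.58 Å in the starting form and 2.02 Å in the final form. C3-H3 goes from 1.09 Å in the starting form to 1.33 Å at the top of the barrier. H3-O1 moves from 1.33 Å at the top of the barrier to 0.98 Å in the final form. Then come the two ligand atoms that stay on the metal. Rh5-N6 runs from 2.19 Å in the starting form to 2.15 Å at the top of the barrier and to 2.13 Å in the final form. Rh5-O4 is 2.03 Å in the starting form, 2.09 Å at the top of the barrier and 2.16 Å in the final form. The new ring and the pivalate oxygen also give angles worth noting. The angle N6-Rh5-C3 is 76° at the top of the barrier and 78° in the final form. At the top of the barrier the angle O4-Rh5-C3 comes to 101°. Now for the energies. OrbMol v2 was fitted to ωB97M-V/def2-TZVPD, and a small network trained at that level on like steps corrected the electronic energies. Where does the count begin? Opening the carboxylate chelate comes before this step and is not in the barrier. Gas-phase electronic energy is meant, counted from the starting minimum. The step takes a climb of 6.5 kcal/mol to the saddle point. The path started from a single starting conformer. The second minimum sits 12.1 kcal/mol below the first. The ledger closes on 18.6 kcal/mol for the reverse step. Zero-point energy is not part of the electronic energies, and a hydrogen moves in this step. The other steps of the cycle were not computed.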